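`[H]/N=[C:7](\C)[N+:1](=[CH2:6])[CH2-:3]`

The bonds to make and break are C3-C7 and C7-N1 in `[H]/N=[C:7](\C)[N+:1](=[CH2:6])[CH2-:3]>>[H]/N=[C:7](\C)[CH2:3][N:1]=[CH2:6]`: what does this step do at each reacting atom? This step is classed by the bonds that change in it: a carbon-carbon bond forms and a carbon-nitrogen bond breaks; the other members are steps that start from one molecule, taken from a public data set and computed anew, that share this pattern. Membership goes by the changing bonds and by which of them share an atom, not by what else the molecule bears; the largest member has 10 non-hydrogen atoms. The reactant is an open-chain molecule with two opposite formal charges on adjacent atoms. N1 bears the positive charge and has three neighbours: C6, joined by a double bond, and C3 and C7, each joined by a single bond. C3 is a methylene carbon and bears the negative charge. C6 is a terminal methylene carbon. C7 is an imine carbon: it carries a methyl group and a double bond to a nitrogen that holds one hydrogen. C3 and C7 are both bonded to N1 and have no bond between them, so the two carbons stand one atom apart. The step takes C7, with its methyl group and imine nitrogen, from N1 to C3: C3-C7 forms and C7-N1 breaks in the same step. At the saddle point, three of the four labelled atoms, C3, N1 and C7, form a ring, and C6 lies outside it. The product is neutral and its new bond is C3-C7: C3 is now a methylene carbon between C7 and N1, and N1 has two neighbours, C3 and C6, and no formal charge. The two barriers are taken from the minimum at the reactant end of the path; one level serves throughout, B3LYP-D3(BJ)/def2-SVP in the gas phase, for geometries and harmonic frequencies too; in this class one molecule passes through the saddle point. The zero-point energy is the vibrational energy left at absolute zero; the saddle point's share less the starting point's is added to the electronic barrier. For this step the calculation gives 30.6 kcal/mol in electronic energy and 29.5 kcal/mol with zero-point energy: its correction is -1.1 kcal/mol. In the 135 steps counted for this class the median correction is -1.7 kcal/mol, four in five from -2.8 kcal/mol to -1.0 kcal/mol; this step's correction lies inside that range. To estimate a further step of this class, take 1.7 kcal/mol off its electronic barrier and expect to be within 1.1 kcal/mol, as for at least four in five counted steps. Checked on this step itself: 28.9 kcal/mol from the rule, 29.5 kcal/mol from the calculation, a distance of 0.6 kcal/mol, inside the margin.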